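`COC(=O)C[C:1](=[O:3])[CH:9]=[C:5]=[O:4].[CH2:6]=[O:7]>>COC(=O)C[C:1]1=[CH:9][C:5](=[O:4])[O:7][CH2:6][O:3]1`

`Br[C:1]([CH:9]=[C:5]=[O:4])=[O:3].[CH2:6]=[O:7]>>Br[C:1]1=[CH:9][C:5](=[O:4])[O:7][CH2:6][O:3]1`

The pair shown is made of two reactions of a single class: from left to right as drawn, a [4+2] cycloaddition of an alpha-oxoketene with a carbonyl compound to a 1,3-dioxin-4-one each time.

Both members share one reacting frame. On the left-hand side stand formaldehyde, with atoms C6 and O7, and an alpha-oxoketene in which C1 carries O3 as a carbonyl oxygen and is bonded to C9, while C9 is doubly bonded to the ketene carbon C5, which bears O4. On the right-hand side stands one molecule with a six-membered ring. The ring runs through C1, C9, C5, O7, C6 and O3, and O4 stands outside it on C5. Two bonds are new on that side: O3-C6 and C5-O7. O3-C1, C9-C5 and C6-O7 each drop to a single bond, and C1-C9 rises to a double bond. The (methoxycarbonyl)methyl member and the bromo member differ in the one group on C1. In the (methoxycarbonyl)methyl member a methylene carbon, which carries the methyl ester, is bonded directly to C1; in the bromo member a bromine atom is. The group sits on C1 on both sides: at the carbonyl carbon on the left, at the ring carbon doubly bonded to C9 on the right. C1 is an atom whose bonds change, and its neighbour O3 carries the new bond O3-C6.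

What is compared throughout is the electronic reaction energy at B3LYP-D3(BJ)/def2-SVP; two reaction energies within 1.0 kcal/mol of each other are too close to call; otherwise the more negative one is named as the lower; the structures of reactants and products were optimised once, in the gas phase, and both media use them; a reaction energy is, for both members, the difference between the separate, relaxed molecules of the two sides, left-hand side subtracted from right-hand side.

The (methoxycarbonyl)methyl member's reaction energy in the gas phase amounts to -35.4 kcal/mol, the bromo member's to -23.9 kcal/mol: a difference of 11.5 kcal/mol, and the (methoxycarbonyl)methyl member lies lower.

In a conductor-like polarizable continuum model of toluene, -35.6 kcal/mol is computed as the reaction energy of the (methoxycarbonyl)methyl member, -23.6 kcal/mol as that of the bromo member: a difference of 12.0 kcal/mol, and the (methoxycarbonyl)methyl member lies lower.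

The difference, the bromo member's reaction energy less the (methoxycarbonyl)methyl member's, is itself a reaction energy: that of a formal exchange, the bromo member's reaction run forwards and the (methoxycarbonyl)methyl member's run backwards.

The shifts from the gas phase to the conductor-like model of toluene are -0.2 kcal/mol (the (methoxycarbonyl)methyl member) and +0.3 kcal/mol (the bromo member); with its sign, the difference is +11.5 kcal/mol before and +12.0 kcal/mol after the change, 0.5 kcal/mol apart.

For this class the count runs over 824 pairs, which draw on 468 reactions: signs aside, the median is 0.9 kcal/mol for a reaction energy's shift and 0.3 kcal/mol for a difference's change, and 0.6 kcal/mol bounds the change in eight pairs out of ten; for the 551 pairs that can be ranked in the gas phase, the ranking in the conductor-like model of toluene is the same in 524, reversed in none and too close to call in 27; this pair was itself counted.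

For one more pair from the class, take the difference as it stands in the gas phase and use that value in the conductor-like model of toluene: eight pairs out of ten stay within 0.6 kcal/mol; the ranking is kept in 524 of 551 ranked pairs; for a single reaction energy the median shift is 0.9 kcal/mol, two times the difference's 0.3 kcal/mol or more; whether the continuum model is right in itself, these counts do not say.

This pair's own difference changes by 0.5 kcal/mol between the two settings, within the rule's 0.6 kcal/mol; the ranking is the same both times: the (methoxycarbonyl)methyl member lies lower in the gas phase and in the conductor-like model of toluene.

How often such an estimate holds was counted on some computed cases of the class; for further cases it may hold less often.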